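Student: In `O[C@H]1[CH2:4][C@H:9]2[NH:1][C@@H:3]12>>[H][H].O[C@H]1[CH:4]=[CH:9][N:1]=[CH:3]1`, which bonds change, and how far has each come at the saddle point?

Begin with what is drawn. The reactant `O[C@H]1[CH2:4][C@H:9]2[NH:1][C@@H:3]12` has a four-membered carbon ring that shares one edge with a three-membered ring holding the nitrogen. That shared edge is C9-C3. N1 bridges C9 and C3 and bears H1. C4 is a methylene carbon next to C9 and bears H4; its other ring neighbour is the carbon with the hydroxyl group, which is also bonded to C3. The hydroxyl group itself takes no part in the bond changes.

Now set the products beside this. H4 and H1 are bonded to each other as dihydrogen, so C4-H4 breaks, N1-H1 breaks and H4-H1 forms. The shared edge C9-C3 breaks, which leaves one five-membered ring, `O[C@H]1[CH:4]=[CH:9][N:1]=[CH:3]1`. In that ring C4-C9 rises to a double bond, and N1-C3 rises to a double bond as well. The reacting atoms H4, C4, C9, C3, N1 and H1 form a ring of six at the transition state.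

What is open? How long are the four forming and breaking bonds at the saddle point? Has the ring bond come as far as the two bonds to hydrogen? How high is the barrier?

The energies at ωB97X-D3/def2-TZVP are electronic energies in the gas phase, each side as the set optimised it, the molecules of a side together as one complex: the energies and the saddle point come from the data set of Grambow, Pattanaik and Green, which checked that the motion of the imaginary mode fits the bonds that change and reports no path followed down from the saddle point. Ours, at B3LYP-D3(BJ)/def2-SVP on the set's geometries, are the bond orders (Wiberg, IAO basis), the IAO charges and any energy named at that level.

The optimised saddle point has 0.92 Å for H4-H1 and 1.66 Å for C4-H4 and 1.79 Å for C9-C3 and 1.51 Å for N1-H1 at the transition state. For contrast, the same ring bond and its partner are C9-C3 at 1.48 Å in the reactant and C4-H4 at 1.09 Å. On the ring bond against the carbon-hydrogen bond: C4-H4 is further along than C9-C3 at the transition state, because the bond order of C9-C3 at the transition state, 0.50, is larger than that of C4-H4, 0.33. On the two bonds to hydrogen: C4-H4 and N1-H1 are about equally far along at the transition state. Over all four, the four forming and breaking bonds have made 58% of their change in bond order on average at the transition state, and the saddle point is central.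

Does either hydrogen carry charge as the pair departs? For the hydrogen on nitrogen the calculation finds 0.24 e on H1 in the reactant and 0.01 e on H1 at the transition state.

Now the energies. The climb comes out as a 92.4 kcal/mol barrier above the reactant. Comparing the two sides yields an 8.4 kcal/mol reaction energy. For the way back there is a reverse barrier above the products' complex that comes to 84.1 kcal/mol.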